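On the left of `[H]/[N:2]=[C:7]([CH:8]=O)\[C:3](C)=[C:6](\C)O>>C[C:6](O)([CH:8]=O)[C:3](C)=[C:7]=[NH:2]` a formyl group sits on C7, with C8 as its carbon, and C7 is also the carbon of an imine whose nitrogen, N2, bears one hydrogen. Next to C7 stands C3, which carries a methyl group and is double-bonded to C6, and C6 carries a second methyl group and a hydroxyl group. What is called its class here: steps of two public data sets, computed anew, whose bonds form, break and change in order between the same elements and in the same pattern as this one's.

Read along the chain N2, C7, C3, C6, the reactant is an enol joined through C3 to an imine carbon, with the formyl group as a branch at C7. No ring is drawn on either side of the arrow. The right side holds the same atoms, so this is an isomerisation: one molecule in, one molecule out. The formyl group changes its carbon. The C7-C8 bond breaks and the C6-C8 bond forms, which carries C8 across C3 from one end of the three-carbon chain to the other. The C6-C3 bond drops to a single bond, and the C7-C3 bond rises to a double bond. The C7-N2 bond is drawn double on both sides. At the saddle point C3, C6, C7 and C8 form a ring of four atoms, and N2 stands outside it. The product is a ketenimine: C3, C7 and N2 are joined by two double bonds, and C6 is now a saturated carbon bearing a methyl group, a hydroxyl group, the formyl group and C3.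

The geometries come from B3LYP-D3(BJ)/def2-SVP; the barriers, electronic energies in the gas phase, count from the minimum at the reactant end of the path. From M06-2X/def2-TZVP to ωB97M-V/def2-TZVP this step's barrier goes from 76.2 kcal/mol to 76.9 kcal/mol: by +0.7 kcal/mol. In its class, 808 steps computed alike, the same change comes to +0.4 kcal/mol in the median and to between -1.1 kcal/mol and +2.2 kcal/mol in eight of ten: this step lies inside that span. Between M06-2X/def2-TZVP and ωB97M-V/def2-TZVP the class's median move is small, +0.4 kcal/mol: on a next step of this class computed alike it is the allowance that counts: 1.8 kcal/mol around the barrier at M06-2X/def2-TZVP with the median added, as in eight of ten or more of these steps. This step's own sum, 76.6 kcal/mol, misses its barrier at ωB97M-V/def2-TZVP by 0.3 kcal/mol: within the allowance; taken as it is, the barrier at M06-2X/def2-TZVP misses that at ωB97M-V/def2-TZVP by 0.7 kcal/mol; this step is one of the 808 steps counted.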